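What sits on and next to the reacting atoms? The reaction as drawn is `C/[N+:4]([O-:8])=[CH:5]/c1ccccc1Cl.FC(F)(F)[C:6]#[CH:2]>>C[N:4]1[O:8][CH:2]=[C:6](C(F)(F)F)[C@H:5]1c1ccccc1Cl`. The step drawn here, read from left to right, is a 1,3-dipolar cycloaddition of a nitrone to an alkyne.

What does the nitrone bring? Its three reacting atoms form the chain O8, N4, C5. N4 carries the formal positive charge and a methyl group, and O8 carries the formal negative charge and has no other substituent. C5 is joined to N4 by a double bond and bears one hydrogen and a phenyl ring. That ring has a chlorine on the carbon adjacent to the one attached to C5.

What does the alkyne bring? Its two reacting atoms, C6 and C2, are joined by a triple bond at the end of the molecule. C2 bears one hydrogen, and C6 bears the trifluoromethyl group.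

Which atoms of the two molecules meet? Two bonds form between the molecules. C5-C6 joins the carbon bearing the aryl ring to the carbon bearing the trifluoromethyl group, and O8-C2 joins the oxygen to the carbon bearing the hydrogen. At the saddle point the reacting atoms form a ring of five atoms.

What becomes of the multiple bonds? C5-N4 drops to a single bond, and C6-C2 drops to a double bond.

What is new in the product? It holds a five-membered ring of one oxygen, one nitrogen and three carbons, and it carries no formal charges. C5 is now a stereocentre, and the double bond of the ring carries the trifluoromethyl group at one end and a hydrogen at the other.

Electronic energies in the gas phase, barriers from the separated molecules; both levels on geometries from B3LYP-D3(BJ)/def2-SVP. From B3LYP/def2-SVP to B3LYP-D3(BJ)/def2-SVP this step's barrier goes from 14.0 kcal/mol to 4.8 kcal/mol: by -9.2 kcal/mol. The 194 steps of its class computed alike show -7.7 kcal/mol in the median for that change, eight of ten between -9.1 kcal/mol and -6.1 kcal/mol: this step lies under the lower end of that span. What to allow for on a next step of this class computed alike: 1.6 kcal/mol around the barrier at B3LYP/def2-SVP with the class's median added, as in eight of ten or more of these steps. For this step the sum is 6.3 kcal/mol and the barrier at B3LYP-D3(BJ)/def2-SVP 4.8 kcal/mol: 1.5 kcal/mol apart, within the allowance.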